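`O=[C:2]1[O:3][C@H:8]2[CH:5]=[CH:1][C@:6]1(Cl)[CH:9]=[C:4]2c1ccccn1`

Let us start with what is drawn on the board. C6 is a bridgehead that carries a chlorine and is bonded to the carbonyl carbon C2. C8, the other bridgehead, carries a hydrogen and is bonded to the ring oxygen O3. Right next to C8 stands C4, which carries a pyridine ring. The step we want to follow is `O=[C:2]1[O:3][C@H:8]2[CH:5]=[CH:1][C@:6]1(Cl)[CH:9]=[C:4]2c1ccccn1>>O=[C:2]=[O:3].Cl[c:6]1[cH:1][cH:5][cH:8][c:4](-c2ccccn2)[cH:9]1`. As drawn, from left to right, this step is a retro-Diels-Alder loss of carbon dioxide from the bicyclic adduct of a 2-pyrone and an alkyne. Two bonds must break, C6-C2 and C8-O3, and the six carbons C6, C1, C5, C8, C4 and C9 then make up a benzene ring.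

What would one guess from these structures alone? The forecaster reasoned that the new ring and the very stable departing molecule would give the step its driving force. The forecaster reasoned that the chlorine on C6 would stabilise charge or radical character at that centre. The forecaster expected the pyridine ring on C4 to spread charge over the diene fragment. It expected the new ring to develop early, which would lower the cost of breaking the bonds.

How high is the climb, then? Let us agree on our terms: unless something else is named, an energy here is an electronic energy at ωB97M-V/def2-TZVP on geometries from B3LYP-D3(BJ)/def2-SVP in the gas phase, and a barrier is counted from the reactant at its lowest located minimum. The calculation gives a barrier of 20.5 kcal/mol in electronic energy above the reactant at its lowest located minimum at ωB97M-V/def2-TZVP//B3LYP-D3(BJ)/def2-SVP in the gas phase. The blind forecast of 27.0 kcal/mol for the barrier in electronic energy above the reactant at its lowest located minimum at ωB97M-V/def2-TZVP//B3LYP-D3(BJ)/def2-SVP in the gas phase was 6.5 kcal/mol too high.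

Now we walk through the kinds of energy, one at a time. With the zero-point vibrations included, we stand at a barrier of 18.8 kcal/mol in electronic energy with zero-point energy above the reactant at its lowest located minimum at ωB97M-V/def2-TZVP//B3LYP-D3(BJ)/def2-SVP in the gas phase.

The enthalpy of activation is the difference in enthalpy between the saddle point and the reactant: the electronic difference plus zero-point energy, thermal energy and the pressure-volume term. On that scale we write down a barrier of 18.9 kcal/mol in enthalpy above the reactant at its lowest located minimum at ωB97M-V/def2-TZVP//B3LYP-D3(BJ)/def2-SVP in the gas phase. Going from electronic energy to enthalpy at B3LYP-D3(BJ)/def2-SVP in the gas phase lowers the barrier, counted from the reactant at its lowest located minimum, by 1.6 kcal/mol.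

Next on the board comes a barrier of 18.6 kcal/mol in free energy (harmonic, 1 atm) above the reactant at its lowest located minimum at ωB97M-V/def2-TZVP//B3LYP-D3(BJ)/def2-SVP in the gas phase. Going from electronic energy to free energy (harmonic, 1 atm) at B3LYP-D3(BJ)/def2-SVP in the gas phase lowers the barrier, counted from the reactant at its lowest located minimum, by 1.9 kcal/mol. Treating the low modes separately brings us to a barrier of 18.6 kcal/mol in free energy (low modes after Grimme, 1 atm) above the reactant at its lowest located minimum at ωB97M-V/def2-TZVP//B3LYP-D3(BJ)/def2-SVP in the gas phase. With the other standard state we have a barrier of 18.6 kcal/mol in free energy (harmonic, 1 M) above the reactant at its lowest located minimum at ωB97M-V/def2-TZVP//B3LYP-D3(BJ)/def2-SVP in the gas phase, and with both changes a barrier of 18.6 kcal/mol in free energy (low modes after Grimme, 1 M) above the reactant at its lowest located minimum at ωB97M-V/def2-TZVP//B3LYP-D3(BJ)/def2-SVP in the gas phase.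

From where do we count? Every barrier so far starts at the reactant in its lowest minimum. The path itself begins in a minimum of its own, and from that start we find a barrier of 18.7 kcal/mol in electronic energy above the minimum at the reactant end of the path at ωB97M-V/def2-TZVP//B3LYP-D3(BJ)/def2-SVP in the gas phase.

Now to where the step leads. The path ends with a -52.1 kcal/mol reaction energy in electronic energy between the minima at the two ends of the path at ωB97M-V/def2-TZVP//B3LYP-D3(BJ)/def2-SVP in the gas phase. We also note a -57.6 kcal/mol reaction energy in electronic energy between the minima at the two ends of the path at B3LYP-D3(BJ)/def2-SVP in the gas phase. The separate molecules give a -45.8 kcal/mol reaction energy in electronic energy between the separate, relaxed molecules of the two sides at ωB97M-V/def2-TZVP//B3LYP-D3(BJ)/def2-SVP in the gas phase. The blind forecast of -52.0 kcal/mol for the reaction energy in electronic energy between the separate, relaxed molecules of the two sides at ωB97M-V/def2-TZVP//B3LYP-D3(BJ)/def2-SVP in the gas phase was 6.2 kcal/mol too low.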